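A: Both reactants, `CCO[C@@H:6](C)[C:2](=O)[CH:3]=[N+:7]=[N-:4]` and `C[C@H:6]([C:2](=O)[CH:3]=[N+:7]=[N-:4])c1ncco1`, share one core: the carbonyl carbon C2, the diazo carbon C3 carrying N7 and N4, and next to C2 the carbon C6 with a methyl group and a hydrogen. The one change is the remaining group on C6: ethoxy in one member, oxazol-2-yl in the other.

B: And the reacting atoms?

A: C6-C3 forms, while C6-C2 and C3-N7 break, and N7 and N4 leave as dinitrogen. The varied group stands on C6, an atom that gains one bond and loses another.

B: What would one expect from the structures alone?

A: The forecaster reasoned that C6 would carry positive character at the transition state. It reasoned that the ethoxy oxygen would donate a lone pair straight into that centre. The forecaster judged the oxazol-2-yl ring a poor donor at that position. The forecaster expected the ethoxy member to have the lower barrier and guessed the size of the gap. On the energies, energies are given in electronic energy at ωB97M-V/def2-TZVP//B3LYP-D3(BJ)/def2-SVP in the gas phase, unless something else is named, and a barrier is counted from the reactant at its lowest located minimum. The blind forecast that the ethoxy member would have the lower barrier does not hold: the barrier in electronic energy above the reactant at its lowest located minimum at ωB97M-V/def2-TZVP//B3LYP-D3(BJ)/def2-SVP in the gas phase for the ethoxy member, 38.2 kcal/mol, is higher than that for the oxazol-2-yl member, 35.3 kcal/mol. As to the size of the difference, the blind forecast of 2.0 kcal/mol for the gap by which the ethoxy member would lie below the other, both barriers taken in electronic energy above the reactant at its lowest located minimum at ωB97M-V/def2-TZVP//B3LYP-D3(BJ)/def2-SVP in the gas phase, came out 4.9 kcal/mol too large.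

B: And the two barriers, set side by side?

A: The barrier in electronic energy above the reactant at its lowest located minimum at ωB97M-V/def2-TZVP//B3LYP-D3(BJ)/def2-SVP in the gas phase of the oxazol-2-yl member lies 2.9 kcal/mol below that of the ethoxy member.

B: What do the transition states look like around C6, where the group sits?

A: The bond orders are of Wiberg's kind, in the IAO basis and the charges are IAO charges, at B3LYP-D3(BJ)/def2-SVP. The optimised structures have lengths of 2.27 Å for C6-C3 and 1.65 Å for C6-C2 and 2.06 Å for C3-N7 at the transition state of the ethoxy member, and lengths of 2.24 Å for C6-C3 and 1.65 Å for C6-C2 and 2.10 Å for C3-N7 at the transition state of the oxazol-2-yl member. Across the pair, the two members are about the same in the C6-C3 distance, the C6-C2 distance, the charge on C3 and the charge on N7, all at the transition state.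

B: And the bond to nitrogen, C3-N7?

A: C3-N7 at the transition state of the oxazol-2-yl member, 2.10 Å, is longer than that bond at the transition state of the ethoxy member, 2.06 Å. At the transition state of the ethoxy member, C3-N7 is further along than C6-C3, and at the transition state of the ethoxy member, C6-C2 is less advanced than C3-N7. C3-N7 is further along than C6-C3 at the transition state of the oxazol-2-yl member, and C3-N7 is further along than C6-C2 at the transition state of the oxazol-2-yl member. The transition state is early in both members.

B: What charges sit on the two carbons that C6 links?

A: On the migrating carbon itself, the charge on C6 at the transition state of the oxazol-2-yl member, -0.12 e, is more negative than that at the transition state of the ethoxy member, 0.11 e. On the carbonyl carbon, the charge on C2 at the transition state of the ethoxy member, 0.29 e, is more negative than that at the transition state of the oxazol-2-yl member, 0.33 e.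

B: Where does the step end?

A: The reaction energy in electronic energy between the separate, relaxed molecules of the two sides at ωB97M-V/def2-TZVP//B3LYP-D3(BJ)/def2-SVP in the gas phase for the ethoxy member, -33.6 kcal/mol, is lower than that for the oxazol-2-yl member, -31.9 kcal/mol.

B: And the barriers at the level of the geometries?

A: Here, the barrier in electronic energy above the reactant at its lowest located minimum at B3LYP-D3(BJ)/def2-SVP in the gas phase for the ethoxy member, 44.9 kcal/mol, and that for the oxazol-2-yl member, 44.5 kcal/mol, are about the same.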